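In the reactant `FC(F)(F)[CH2:4][CH2:9][O:8][CH:6]=[O:7]`, a trifluoromethyl group stands on C4, and C4 also holds two hydrogens, one of them named H4. C4 is joined to C9, a methylene carbon whose other heavy neighbour is O8. O8 links C9 to the formyl carbon C6, and C6 carries a double bond to O7 and a single hydrogen, so the molecule is a formate ester. The trifluoromethyl group stands on the carbon next to the one that bears the ester oxygen O8, and H4 stands on that same carbon.

The products as drawn are `[OH:7][CH:6]=[O:8]` and `FC(F)(F)[CH:4]=[CH2:9]`. Read atom by atom, H4 has left C4 and stands on O7, O8 has left C9 and remains on C6, and C4 and C9 are joined by a double bond. Bond by bond, H4-O7 forms, H4-C4 breaks and C9-O8 breaks. C4-C9 rises to a double bond, O8-C6 rises to a double bond, and C6-O7 drops to a single bond. The carbonyl oxygen O7 of the ester thus takes up the hydrogen and becomes the hydroxyl oxygen of formic acid, while O8, which held the chain, becomes its carbonyl oxygen. The trifluoromethyl group stays on C4 and passes unchanged into `C=CC(F)(F)F`, and the hydrogen on C6 stays on C6.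

All of these changes belong to this one step, and at its saddle point the reacting atoms form a ring of six atoms. Going round that ring, the atoms run H4, C4, C9, O8, C6, O7, and every link on the way is one of the six bonds that change.

Each number in a solvent rests on single points at the gas-phase geometries, in electronic energy at B3LYP-D3(BJ)/def2-SVP, and is set against the gas phase; the barrier is counted from the minimum at the reactant end of the path; up to 0.5 kcal/mol counts as about the same. The calculation finds a barrier of 47.7 kcal/mol in the gas phase for this step. The conductor-like model raises the barrier by 0.2 kcal/mol in acetonitrile and raises it by 0.1 kcal/mol in toluene: both count as about the same as in the gas phase. SMD raises the barrier by 0.5 kcal/mol in acetonitrile and raises it by 0.3 kcal/mol in toluene: both count as about the same as in the gas phase. The conductor-like model and SMD lie within 0.5 kcal/mol of each other in the barrier, for each solvent. By charge is meant the IAO charge. The named atoms are H4, the methylene carbons C4 and C9, the ester oxygens O7 and O8 and the formyl carbon C6, and at them H4-O7 forms, H4-C4 and C9-O8 break, C4-C9 and O8-C6 rise to double bonds, and C6-O7 drops to a single bond. The named atoms bear 0.30 e more charge, whatever its sign, at the transition state than at the reactant end of the path. Of every 100 steps computed alike whose named atoms bear over 0.10 e more charge, signs aside, at the transition state, acetonitrile in the conductor-like model lowers the barrier in 64, leaves it about the same in 21 and raises it in 15: this step is one of the 21 with about the same barrier; in SMD acetonitrile leaves this step's barrier about the same.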